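Read as drawn, both reactions join a ketene to formaldehyde. The 4-bromophenyl member is `Brc1ccc([C:6]([CH:5]=[C:4]=[O:9])=[O:8])cc1.[CH2:7]=[O:1]>>Brc1ccc([C:6]2=[CH:5][C:4](=[O:9])[O:1][CH2:7][O:8]2)cc1`, and the 3-(trifluoromethyl)phenyl member starts from `FC(F)(F)c1cccc([C:6]([CH:5]=[C:4]=[O:9])=[O:8])c1` with the same partner, `[CH2:7]=[O:1]`. In each, C4 is the ketene carbon, bonded to O9 and to C5. C5 carries a hydrogen and is bonded to the carbonyl carbon C6, which holds O8 and the aryl ring. Formaldehyde brings C7 and O1. Two bonds form, O8-C7 and C4-O1, and these close a ring through the chain from O8 to C4.

The one change lies in the aryl ring on C6: a bromine para to the point of attachment in one member, a trifluoromethyl group meta to it in the other. C6 takes on no new bond partner, and it is bonded directly to O8, one end of a new bond. C5 lies between C6 and C4, the carbon of the other new bond.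

The forecaster reasoned that charge would flow from formaldehyde into the ketene fragment and that whatever stabilises negative charge there should lower the barrier. The forecaster judged a meta trifluoromethyl group a somewhat stronger withdrawing group than a para bromine. The trifluoromethyl member should then have a marginally more electrophilic ketene and a marginally better stabilised negative charge. The forecaster argued that the same effect would weaken O8 toward C7. It reasoned that the two contributions would largely cancel. The forecaster expected the two barriers to come out about the same and the trifluoromethyl member to have the lower one by a small gap.

What follows is electronic energy at ωB97M-V/def2-TZVP on geometries from B3LYP-D3(BJ)/def2-SVP in the gas phase wherever nothing else is named, with each barrier counted from the separated molecules. The blind forecast that the two barriers would come out about the same does not hold: the barrier in electronic energy above the separated molecules at ωB97M-V/def2-TZVP//B3LYP-D3(BJ)/def2-SVP in the gas phase for the 3-(trifluoromethyl)phenyl member, 1.5 kcal/mol, is lower than that for the 4-bromophenyl member, 3.0 kcal/mol. On the size of the gap, the blind forecast of 0.6 kcal/mol for the gap between the two barriers in electronic energy above the separated molecules at ωB97M-V/def2-TZVP//B3LYP-D3(BJ)/def2-SVP in the gas phase came out 0.9 kcal/mol too small. Read from the 4-bromophenyl member to the other, the barrier in electronic energy above the separated molecules at ωB97M-V/def2-TZVP//B3LYP-D3(BJ)/def2-SVP in the gas phase of the 3-(trifluoromethyl)phenyl member lies 1.5 kcal/mol below that of the 4-bromophenyl member.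

The transition states of the two members are the next thing to look at. The aryl ring and O8 are both bonded to C6: the question goes to O8-C7, then to C4-O1, and then to the charges on the four atoms that these two bonds join. Charges are IAO charges and bond orders are Wiberg bond orders in the IAO basis, at B3LYP-D3(BJ)/def2-SVP. The two members are about the same in the share of its change in bond order that O8-C7 has made, the share of its change in bond order that C4-O1 has made, the charge on O8, the charge on C4, the charge on C7 and the charge on O1, all at the transition state. And where on the path does the saddle point lie? The transition state is early in both members.

The step ends at the closed rings `O=C1C=C(c2ccc(Br)cc2)OCO1` and `O=C1C=C(c2cccc(C(F)(F)F)c2)OCO1`. For these two products, the reaction energy in electronic energy between the separate, relaxed molecules of the two sides at ωB97M-V/def2-TZVP//B3LYP-D3(BJ)/def2-SVP in the gas phase for the 3-(trifluoromethyl)phenyl member, -36.2 kcal/mol, is lower than that for the 4-bromophenyl member, -34.9 kcal/mol.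

One comparison remains, on the energies of the geometry level itself: the barrier in electronic energy above the separated molecules at B3LYP-D3(BJ)/def2-SVP in the gas phase for the 3-(trifluoromethyl)phenyl member, -3.5 kcal/mol, is lower than that for the 4-bromophenyl member, -2.1 kcal/mol.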